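What has to be made and what has to be broken to get from the left side to the right side of `C[N+:4](=[CH2:2])[C-:9](C(=O)CC#N)[C:1](CC#N)=[O:3]>>C[N:4]1[CH2:2][O:3][C:1](CC#N)=[C:9]1C(=O)CC#N`?

The step drawn here, read from left to right, is a ring closure of an acyl azomethine ylide to a 4-oxazoline.

One bond has to be made: C2-O3, between the methylene carbon and the oxygen of a carbonyl group. No link between two atoms has to be broken. N4-C2 drops to a single bond. C1-O3 drops to a single bond. C9-C1 rises to a double bond.

On the left stands the ylide, an open chain. N4 bears a formal positive charge and a methyl group, and it is double-bonded to C2, a methylene end. Its other neighbour, C9, bears a formal negative charge. C9 holds two acyl groups of the same kind, each a carbonyl carbon with a cyanomethyl group on it. One of them is C1 with its oxygen O3, and the other carries no label.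

On the right stands a neutral molecule with no formal charges. Its ring has five atoms: N4, C2, O3, C1 and C9. O3 is the ring oxygen, and its two neighbours are C2 and C1.

All energies are electronic energies in the gas phase; by reaction energy is meant the difference between the reactant and the product, each at its lowest located minimum; the geometries come from B3LYP-D3(BJ)/def2-SVP and stay the same at both levels. From B3LYP/def2-SVP to B3LYP-D3(BJ)/def2-SVP this step's reaction energy goes from -9.2 kcal/mol to -7.0 kcal/mol, a shift of +2.2 kcal/mol. Among the 55 steps counted for this class, the median shift is +1.0 kcal/mol and eight of ten fall between +0.4 kcal/mol and +1.7 kcal/mol; among those counted, this step lies over that span. For a further step in this class, the estimate of the reaction energy at B3LYP-D3(BJ)/def2-SVP is the value at B3LYP/def2-SVP plus 1.0 kcal/mol, usually to within 0.7 kcal/mol (how far that span reaches from its median); that margin is on the change of level alone; the margin, 0.7 kcal/mol, is more than half of the median's 1.0 kcal/mol: the rule tells which way the reaction energy shifts rather than by how much. On this step: -9.2 kcal/mol plus 1.0 kcal/mol gives -8.2 kcal/mol; the value computed at B3LYP-D3(BJ)/def2-SVP is -7.0 kcal/mol, 1.2 kcal/mol away, outside the margin; without the median shift the two values lie 2.2 kcal/mol apart.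

How often such an estimate holds was counted on some computed cases of the class; for further cases it may hold less often.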